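Read as drawn, `CC(C)(C)O/[CH:8]=[CH:4]/[O:7][CH2:3]/[CH:9]=[CH:6]\C>>CC(C)(C)O[C@H:8]([C@@H:6](C)[CH:9]=[CH2:3])[CH:4]=[O:7]` places a tert-butoxy group on C8 and a methyl group on C6, and each of these two carbons carries one hydrogen as well. C8 is doubly bonded to C4, and C4 carries the ether oxygen O7, so the C8-C4 double bond has an oxygen atom at each end. O7 is bonded to the methylene carbon C3, C3 is bonded to C9, and C9 is doubly bonded to C6. The reacting atoms thus make one open chain of six, running C8, C4, O7, C3, C9, C6, with a double bond at each end and O7-C3 as its middle bond. The two ends of the chain, C8 and C6, are the carbons that bear the substituents, and in the reactant they are unbonded.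

The product `[CH2:3]=[CH:9][C@H:6](C)[C@H:8]([CH:4]=[O:7])OC(C)(C)C` joins those two ends: C8-C6 forms and O7-C3 breaks, so one bond forms and one bond breaks in the same step. The remaining bonds of the chain change order as drawn. C4-O7 rises to a double bond and C3-C9 rises to a double bond, while C8-C4 drops to a single bond and C9-C6 drops to a single bond. C4 and O7 end as an aldehyde group on C8, and C9 and C3 end as a vinyl group on C6, with C3 as its methylene end. The tert-butoxy group stays on C8 and the methyl group stays on C6. Each of these two carbons now carries four different groups, and the product as drawn specifies the configuration at both. At the saddle point the six reacting atoms form a ring, and its shape is a boat. The drawn structures fix which bonds change; the height of the barrier is a question for the calculation.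

Energies are electronic, at B3LYP-D3(BJ)/def2-SVP; the barrier is counted from the minimum at the reactant end of the path; each number in a solvent rests on single points at the gas-phase geometries and is set against the gas phase; 0.5 kcal/mol or less counts as about the same. For this rearrangement the calculation gives a barrier of 26.5 kcal/mol in the gas phase. Acetonitrile lowers the barrier by 1.9 kcal/mol in the conductor-like model and lowers it by 1.3 kcal/mol in SMD. Toluene lowers the barrier by 1.0 kcal/mol in the conductor-like model and lowers it by 0.5 kcal/mol in SMD: the second counts as about the same as in the gas phase. In the conductor-like model the barrier comes out 0.9 kcal/mol lower in acetonitrile than in toluene. Charges are IAO charges. The labelled atoms are the six atoms of the chain as drawn, C8, C4, O7, C3, C9 and C6, and at them C8-C6 forms, O7-C3 breaks, C4-O7 rises to a double bond, C3-C9 rises to a double bond, C8-C4 drops to a single bond and C9-C6 drops to a single bond. The labelled atoms bear 0.30 e more charge, whatever its sign, at the transition state than at the reactant end of the path. Of every 100 steps computed alike whose labelled atoms bear over 0.10 e more charge, signs aside, at the transition state, acetonitrile in the conductor-like model lowers the barrier in 64, leaves it about the same in 20 and raises it in 16: this step is one of the 64 with the lower barrier; in SMD acetonitrile lowers this step's barrier.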